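`C[C:3]([CH3:9])=[CH:4]/[CH:5]=[N:7]/C1CC1>>C[C:3](=[CH2:9])/[CH:4]=[CH:5]\[NH:7]C1CC1`

`C[C:3]([CH3:9])=[CH:4]/[CH:5]=[N:7]/c1cccc([N+](=O)[O-])c1>>C[C:3](=[CH2:9])/[CH:4]=[CH:5]\[NH:7]c1cccc([N+](=O)[O-])c1`

The two reactions drawn here belong to one class: read from left to right, each is a [1,5] sigmatropic shift of hydrogen from a methyl group, cis to the imine carbon and facing the lone pair of nitrogen, to the nitrogen of a 1-azadiene, giving a dienamine.

The single change between the two structures is the group on N7. The cyclopropyl member has a three-membered carbon ring there, joined to N7 through one ring carbon. The 3-nitrophenyl member has a benzene ring joined to N7 through one ring carbon, with a nitro group meta to that attachment point. N7 gains a bond in the reaction, so the changed group sits directly on a reacting atom.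

The rest of the drawing is the same in both members. Each reactant is an imine with a double bond between C5 and N7. C5 is joined to C4, and C4 is double-bonded to C3. C3 carries two methyl groups: C9, which holds the migrating H9, and a second methyl group that stays as it is.

In both reactions H9-N7 forms and H9-C9 breaks. Along the chain, C9-C3 rises to a double bond, C3-C4 drops to a single bond, C4-C5 rises to a double bond and C5-N7 drops to a single bond.

Each product has a terminal methylene at C9, still attached to C3, which keeps its second methyl group. N7 now carries the former H9, C5 and the group that defines its member.

No structure is optimised anew in the solvent model: the geometries are the gas-phase ones; the two barriers have the same kind of zero: the reactant at its lowest located minimum; the kind of energy and the level stay the same throughout: electronic energy, at B3LYP-D3(BJ)/def2-SVP; two barriers that lie 1.0 kcal/mol or less apart count as too close to call.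

For the cyclopropyl member the barrier in the gas phase is 28.6 kcal/mol, for the 3-nitrophenyl member it is 25.6 kcal/mol: the two lie 3.0 kcal/mol apart, and the 3-nitrophenyl member has the lower barrier.

The cyclopropyl member's barrier stands at 29.4 kcal/mol and the 3-nitrophenyl member's at 25.6 kcal/mol in a conductor-like polarizable continuum model of toluene; the 3-nitrophenyl member's is the lower by 3.8 kcal/mol.

Going from the gas phase to the conductor-like model of toluene, the barrier of the cyclopropyl member moves by +0.8 kcal/mol, that of the 3-nitrophenyl member by 0.0 kcal/mol; taken as the 3-nitrophenyl member's barrier less the cyclopropyl member's, the gap is -3.0 kcal/mol in the gas phase and -3.8 kcal/mol in the conductor-like model of toluene, a move of 0.8 kcal/mol.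

Over 163 counted pairs, made of 135 reactions of this class, a single barrier moves by a median of 0.2 kcal/mol, the gap of a pair by a median of 0.2 kcal/mol, signs left aside; eight of ten gaps stay within 0.6 kcal/mol; of the 91 pairs whose gap is called in the gas phase, the order in the conductor-like model of toluene is the same in 86, the reverse in none and too close to call in 5; the class's count takes in this pair too.

Should a further pair of this class come up, take the gap in the gas phase as the estimate of the gap in the conductor-like model of toluene, usually to within 0.6 kcal/mol; a barrier by itself moves by 0.2 kcal/mol in the median, no further than a gap (0.2 kcal/mol); these numbers are on the change of medium alone, not on how true the continuum model is.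

This pair's gap moves by 0.8 kcal/mol, beyond the allowance of 0.6 kcal/mol; and the order stands: the lower barrier is the 3-nitrophenyl member's in the gas phase and in the conductor-like model of toluene.

How often such an estimate holds was counted on some computed cases of the class; for further cases it may hold less often.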